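How does the ring open in this step, and how high is the climb: `FC(F)(F)[C:5]1=[CH:8][C@H:7](F)[O:4]1>>FC(F)(F)[C:5](/[CH:8]=[CH:7]\F)=[O:4]`?

Start with the bonds. O4-C7 breaks. In the drawing, O4-C5 rises to a double bond, C8-C7 rises to a double bond, and C5-C8 drops to a single bond. As drawn, from left to right, this step is a four-electron ring opening of a 2H-oxete.

Now look at what sits on the reacting atoms. The reactant is a four-membered ring. The trifluoromethyl group stands on C5, C7 carries a fluorine and a hydrogen, and C8 carries a hydrogen. The bond that breaks therefore joins the ring oxygen to the carbon bearing the fluorine.

That leaves several open questions. How long is O4-C7 at the transition state? How much of it survives there? What happens to the charge on its two ends? And where does the saddle point lie between reactant and product?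

Take the length. The optimised structures have O4-C7 at 1.47 Å at the reactant end of the path and O4-C7 at 2.07 Å at the transition state.

For the next questions we need our terms: bond orders are Wiberg bond orders in the IAO basis and charges are IAO charges. The saddle point has O4-C7 with a bond order of 0.43 at the transition state, and O4-C7 has made 56% of its change in bond order. What about the bonds that change in the drawing? The transition state also carries O4-C5 with a bond order of 1.42, C8-C7 with a bond order of 1.23 and C5-C8 with a bond order of 1.43.

Does the oxygen take up charge as the ring opens? O4 carries -0.37 e on O4 at the reactant end of the path and -0.43 e on O4 at the transition state. Its partner C7 carries 0.39 e on C7 at the reactant end of the path and 0.39 e on C7 at the transition state.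

So where on the path are we? This is a central transition state, and along the path the bonds change in one stage.

Now for the height of the climb. Here is the footing for the energies: what follows is free energy (low modes after Grimme, 1 atm) at B3LYP-D3(BJ)/def2-SVP in the gas phase wherever nothing else is named, with each barrier counted from the reactant at its lowest located minimum. The calculation gives a barrier in free energy (low modes after Grimme, 1 atm) above the reactant at its lowest located minimum at B3LYP-D3(BJ)/def2-SVP in the gas phase that comes to 26.9 kcal/mol.

Where does the step end? The open-chain ketone on the right of the drawing closes the step with a -25.9 kcal/mol reaction energy in free energy (low modes after Grimme, 1 atm) between the separate, relaxed molecules of the two sides at B3LYP-D3(BJ)/def2-SVP in the gas phase.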